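`O=[C:3]1[CH2:4][C@@H:6](c2ccccc2F)[O:8]1>>O=[C:3]=[CH2:4].Fc1ccccc1[CH:6]=[O:8]`

`CCC[C@H:6]1[CH2:4][C:3](=O)[O:8]1>>CCC[CH:6]=[O:8].O=[C:3]=[CH2:4]`

The pair shown is made of two reactions of a single class: from left to right as drawn, a [2+2] cycloreversion of a beta-lactone to a ketene and a carbonyl compound each time.

Both reactions share one core. On the left-hand side stands a single molecule, a four-membered ring of C3, C4, C6 and O8, with a carbonyl oxygen on C3. On the right-hand side stand two molecules: the ketene, built from C3 and C4, and an aldehyde, built from C6 and O8. The bonds C4-C6 and O8-C3 break, and the ring is gone. C4-C3 rises to a double bond, and C6-O8 rises to a double bond. The one group that is changed is the group on C6, an atom whose bonds change. In the 2-fluorophenyl member it is a benzene ring with a fluorine atom on the ring carbon next to the one joined to C6. In the propyl member it is an unbranched chain of three carbons, joined to C6 by its end. On the left-hand side this group stands on the ring carbon bonded to C4 and O8; on the right-hand side it stands on the aldehyde carbon, bonded to O8 alone among the reacting atoms.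

The level B3LYP-D3(BJ)/def2-SVP and electronic energy are common to the four reaction energies; for both members the reaction energy is taken between the separate, relaxed molecules of the two sides, right-hand side less left-hand side; the four numbers rest on the structures optimised in the gas phase; reaction energies are ranked with their signs, the more negative being the lower, and not ranked at 1.0 kcal/mol or less apart.

The 2-fluorophenyl member's reaction energy in the gas phase amounts to 28.0 kcal/mol, the propyl member's to 30.9 kcal/mol; the difference comes to 2.9 kcal/mol, and the lower value belongs to the 2-fluorophenyl member.

The 2-fluorophenyl member has a reaction energy of 28.0 kcal/mol in a conductor-like polarizable continuum model of toluene, the propyl member one of 31.1 kcal/mol; the difference comes to 3.1 kcal/mol, and the lower value belongs to the 2-fluorophenyl member.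

On paper, the propyl member's reaction forwards and the 2-fluorophenyl member's backwards add up to an exchange, whose energy is the propyl member's reaction energy less the 2-fluorophenyl member's.

As the medium changes, the 2-fluorophenyl member's reaction energy shifts by 0.0 kcal/mol, the propyl member's by +0.2 kcal/mol; with its sign, the difference is +2.9 kcal/mol before and +3.1 kcal/mol after the change, 0.2 kcal/mol apart.

For 170 pairs from 138 reactions of the class, signs aside, the median is 0.2 kcal/mol for a reaction energy's shift and 0.2 kcal/mol for a difference's change, and 0.5 kcal/mol bounds the change in eight pairs out of ten; ranking is possible in the gas phase for 136 pairs: in the conductor-like model of toluene the ranking comes out the same in 135, opposite in none, too close to call in 1; this pair is part of that count.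

Given a further pair from this class, take the difference as it stands in the gas phase and use that value in the conductor-like model of toluene: eight pairs out of ten stay within 0.5 kcal/mol; of the 136 ranked pairs the ranking survives in 135; for a single reaction energy the median shift, 0.2 kcal/mol, is not above the 0.2 kcal/mol by which a difference changes; what is measured is the change of medium, not the error of the continuum model.

In this pair the difference changes by 0.2 kcal/mol, within the rule's 0.5 kcal/mol; the 2-fluorophenyl member stays the lower member, in the gas phase and in the conductor-like model of toluene.

How often such an estimate holds was counted on some computed cases of the class; for further cases it may hold less often.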